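`CC[C@@:7]1(c2cc(F)cc(F)c2)[CH2:4][C:3](=O)[O:6]1`

The bonds that have to break are C4-C3 and C7-O6 in the reaction `CC[C@@:7]1(c2cc(F)cc(F)c2)[CH2:4][C:3](=O)[O:6]1>>CC[C:7](c1cc(F)cc(F)c1)=[CH2:4].O=[C:3]=[O:6]`. As drawn, from left to right, this step is a loss of carbon dioxide from a beta-lactone ([2+2] cycloreversion to an alkene). The reactant, `CC[C@@:7]1(c2cc(F)cc(F)c2)[CH2:4][C:3](=O)[O:6]1`, contains a four-membered ring made of three carbon atoms and one oxygen atom. Around that ring, C7 is joined to C4 and to O6, and C3 is joined to C4 and to O6. C3 is the carbonyl carbon, with its carbonyl oxygen outside the ring. C4 is a methylene carbon, and its two hydrogens are the only hydrogens on a ring atom. C7 bears an ethyl group and a difluorophenyl ring, whose two fluorine atoms occupy the two meta positions. C7 is a stereocentre, drawn with a defined configuration, and it carries no hydrogen. The product side consists of two separate neutral molecules. One is the alkene `[CH2:4]=[C:7](CC)c1cc(F)cc(F)c1`, in which C4-C7 rises to a double bond. In this alkene, C4 is the methylene end, and C7 carries the ethyl group and the difluorophenyl ring. The other molecule is carbon dioxide, `O=[C:3]=[O:6]`, in which O6-C3 rises to a double bond. Its central atom is C3, double-bonded to O6 and to the former carbonyl oxygen. The four ring atoms divide into two pairs: C7 and C4 stand in the alkene, and C3 and O6 stand in carbon dioxide. All energies are electronic energies in the gas phase; one set of geometries, optimised at B3LYP-D3(BJ)/def2-SVP, serves both levels; by reaction energy is meant the difference between the separate, relaxed molecules of the two sides. From M06-2X/def2-TZVP to ωB97M-V/def2-TZVP this step's reaction energy goes from -8.6 kcal/mol to -6.5 kcal/mol, a shift of +2.1 kcal/mol. For this class (172 counted steps), the same change of level shifts the reaction energy by +1.9 kcal/mol in the median, by +1.2 kcal/mol to +2.3 kcal/mol in eight of ten; this step, one of those counted, lies inside that span. For a further step of this class, the estimate of the reaction energy at ωB97M-V/def2-TZVP is the value at M06-2X/def2-TZVP plus 1.9 kcal/mol, give or take 0.7 kcal/mol, that span's farthest reach from its median; what the margin covers is the shift's spread among the counted steps, not the error of either level. Applied to this step, the rule turns -8.6 kcal/mol into -6.7 kcal/mol (plus 1.9 kcal/mol), where ωB97M-V/def2-TZVP gives -6.5 kcal/mol; the difference, 0.2 kcal/mol, is inside the margin.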